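`CC(=O)/[CH:4]=[N+:3](/C)[O-:5].COC(=O)CC[C:6]#[CH:7]>>COC(=O)CC[C:6]1=[CH:7][C@H:4](C(C)=O)[N:3](C)[O:5]1`

`CC(=O)/[CH:4]=[N+:3](/C)[O-:5].c1cncc(C[C:6]#[CH:7])c1>>CC(=O)[C@H:4]1[N:3](C)[O:5][C:6](Cc2cccnc2)=[CH:7]1`

The pair shown is made of two reactions of a single class: each time, from left to right as drawn, a 1,3-dipolar cycloaddition of a nitrone to an alkyne.

One group is swapped between the two drawings: the (methoxycarbonyl)methyl member carries a (methoxycarbonyl)methyl group at the spot where the 3-pyridyl member carries a 3-pyridyl group.

Left-hand side, for both members: two separate molecules. One is the nitrone, with a double bond between C4 and N3, a positive formal charge on N3, a negative formal charge on O5, a methyl group on N3 and an acetyl group on C4. The other is an alkyne with a triple bond between C6 and C7, a hydrogen on C7 and a methylene carbon on C6.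

Right-hand side, for both members: one molecule, built on a five-membered ring of N3, O5, C6, C7 and C4, with no formal charges left. Two bonds form, C4-C7 and O5-C6. C4-N3 drops to a single bond, and C7-C6 drops to a double bond.

The swapped group stands on none of the atoms whose bonds change, but on a neighbour of one of them. On both sides of both reactions it is attached to the methylene carbon on C6, which puts one atom between the group and C6. In the (methoxycarbonyl)methyl member that group is a second methylene carbon bearing the methyl ester; in the 3-pyridyl member it is the pyridine ring.

The structures of reactants and products were optimised once, at B3LYP-D3(BJ)/def2-SVP, and their harmonic frequencies come from that level too; one definition serves both members: right-hand side less left-hand side, taken between the separate, relaxed molecules of the two sides; lower means further towards the negative; at 1.0 kcal/mol or less apart, two reaction energies are too close to call; the four reaction energies are computed at B3LYP-D3(BJ)/def2-SVP for the gas phase; in the free energies the temperature is 298.15 K and each molecule is an ideal gas at 1 atm; both reactions join two molecules into one; the entropy lost with the free motion of two molecules enters only the free energy, with a plus sign.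

The (methoxycarbonyl)methyl member's reaction energy in electronic energy amounts to -50.7 kcal/mol, the 3-pyridyl member's to -50.3 kcal/mol, 0.4 kcal/mol from each other: no lower member is named.

Taken in free energy, the reaction energy is -31.9 kcal/mol in the (methoxycarbonyl)methyl member's case and -33.5 kcal/mol in the 3-pyridyl member's, so that the 3-pyridyl member lies 1.6 kcal/mol lower.

Subtracting the (methoxycarbonyl)methyl member's reaction energy from the 3-pyridyl member's gives the energy of a formal exchange: the 3-pyridyl member's reaction forwards, the (methoxycarbonyl)methyl member's backwards.

From electronic energy to free energy, +18.8 kcal/mol is the shift of the (methoxycarbonyl)methyl member's reaction energy and +16.8 kcal/mol that of the 3-pyridyl member's; that takes the difference from +0.4 kcal/mol to -1.6 kcal/mol: a change of 2.0 kcal/mol.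

For this class the count runs over 480 pairs, which draw on 459 reactions: by size, reaction energies shift by 16.8 kcal/mol in the median and differences change by 0.5 kcal/mol; eight in ten differences change by no more than 1.1 kcal/mol; of 313 pairs with a lower member in electronic energy, that member is still the lower in free energy in 283, the other one in none, and the call is too close in 30; this pair was itself counted for the class.

On a further pair from this class, take the difference in free energy to be its value in electronic energy: within 1.1 kcal/mol of that value eight times out of ten; in 283 of the 313 ranked pairs the lower member stays the same; one reaction energy alone shifts by 16.8 kcal/mol in the median, at least double the 0.5 kcal/mol of a difference; the 1.1 kcal/mol reflects how the differences scatter, not how accurate the harmonic treatment is.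

This pair's own difference changes by 2.0 kcal/mol between the two settings, outside the rule's 1.1 kcal/mol; and a ranking is possible in free energy (the 3-pyridyl member lower) but not in electronic energy.

How often such an estimate holds was counted on some computed cases of the class; for further cases it may hold less often.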